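Which bonds have to be made and broken in `C1C[N+:6]([O-:5])=[CH:3]C1.COC(=O)[C:7]#[N:9]>>COC(=O)[C:7]1=[N:9][C@H:3]2CCC[N:6]2[O:5]1`: only C3-N9 and O5-C7, or others as well?

The step drawn here, read from left to right, is a 1,3-dipolar cycloaddition of a nitrone to a nitrile.

Let us take the left side one molecule at a time. The nitrone is a ring of five atoms: N6, C3 and three methylene carbons. N6 carries a formal positive charge and is double-bonded to C3, and it bears O5, which carries a formal negative charge. C3 bears one hydrogen. In the nitrile, C7 is triple-bonded to N9, and its other neighbour is the carbonyl carbon of a methyl ester group.

On the right stands one bicyclic molecule with no formal charges. Two bonds form, C3-N9 and O5-C7, and those are the new bonds you named. Nothing is lost outright: C3-N6 drops to a single bond, and N9-C7, a triple bond on the left, is a double bond on the right. The new ring has five atoms, in the order C3, N9, C7, O5, N6, and it shares C3-N6 with the ring of the nitrone. C3 is a stereocentre in the product, drawn with one definite configuration and bearing hydrogen, N6, N9 and a methylene carbon. C7 stands between N9 and O5 and bears the ester group.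

Both levels are run on one set of geometries, from B3LYP-D3(BJ)/def2-SVP; electronic energies in the gas phase are used throughout; by reaction energy is meant the difference between the separate, relaxed molecules of the two sides. At B3LYP-D3(BJ)/def2-SVP this step's reaction energy is -29.4 kcal/mol; at B3LYP-D3(BJ)/def2-TZVP it is -22.5 kcal/mol; the shift is +6.9 kcal/mol. Over 67 counted steps of this class, the median shift is +7.3 kcal/mol, with eight of ten between +6.0 kcal/mol and +8.2 kcal/mol; this step is among those counted and lies inside that span. As to a further step of the class, add 7.3 kcal/mol to its reaction energy at B3LYP-D3(BJ)/def2-SVP to estimate the one at B3LYP-D3(BJ)/def2-TZVP, usually to within 1.3 kcal/mol, that span's farthest reach from its median; the margin is on the shift between the two levels alone, not on how accurate either level is. For this step the rule yields -29.4 kcal/mol plus 7.3 kcal/mol, that is -22.1 kcal/mol; the calculation at B3LYP-D3(BJ)/def2-TZVP has -22.5 kcal/mol; the difference, 0.4 kcal/mol, is inside the margin.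

How often such an estimate holds was counted on some computed cases of the class; for further cases it may hold less often.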